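`COCO[C:8](=[O:5])[N:7](C)[Si:9](C)(C)C>>COCO/[C:8]([O:5][Si:9](C)(C)C)=[N:7]\C`

`CO[C:8](=[O:5])[N:7](C)[Si:9](C)(C)C>>CO/[C:8]([O:5][Si:9](C)(C)C)=[N:7]\C`

The two reactions shown share their class: either one, taken from left to right as drawn, is a 1,3-shift of a silyl group from nitrogen to oxygen.

The methoxymethyl member and the methyl member share one core. C8 is the central carbon, bonded to O5, to N7 and to a second oxygen that carries no label, and N7 bears a methyl group. Si9 is the silicon of a trimethylsilyl group. On the left-hand side of each reaction stands one neutral molecule with Si9 on N7, a double bond between C8 and O5, and a single bond between N7 and C8. On the right-hand side stands one neutral molecule with the same atoms, and Si9 sits on O5. Both members have the same bond changes. The right-hand side has the new bond Si9-O5, and Si9-N7 is gone. As drawn, N7-C8 rises to a double bond and C8-O5 drops to a single bond. The one group that is changed sits on the unlabelled oxygen: a methoxymethyl group in the methoxymethyl member, a methyl group in the methyl member. On each side that oxygen stands between the group and C8, so the group lies further off, one atom removed from C8.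

The reaction energies compared are electronic ones, from the single level B3LYP-D3(BJ)/def2-SVP; a difference of 1.0 kcal/mol or less is too close to call; above that, the lower reaction energy is the more negative or less positive one; the structures of reactants and products were optimised once, in the gas phase, and both media use them; right-hand side less left-hand side, taken between the reactant and the product, each at its lowest located minimum: that is either member's reaction energy.

In the gas phase the reaction energy of the methoxymethyl member is 10.6 kcal/mol and that of the methyl member 11.6 kcal/mol; the two differ by 1.0 kcal/mol: too close to call.

In a conductor-like polarizable continuum model of toluene, 10.9 kcal/mol is computed as the reaction energy of the methoxymethyl member, 12.2 kcal/mol as that of the methyl member: a difference of 1.3 kcal/mol, and the methoxymethyl member lies lower.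

The difference, the methyl member's reaction energy less the methoxymethyl member's, is itself a reaction energy: that of a formal exchange, the methyl member's reaction run forwards and the methoxymethyl member's run backwards.

From the gas phase to the conductor-like model of toluene, +0.3 kcal/mol is the shift of the methoxymethyl member's reaction energy and +0.6 kcal/mol that of the methyl member's; the difference reads +1.0 kcal/mol in the gas phase and +1.3 kcal/mol in the conductor-like model of toluene and so changes by 0.3 kcal/mol.

For this class the count runs over 216 pairs, which draw on 160 reactions: one reaction energy shifts by 1.1 kcal/mol and a pair's difference by 0.2 kcal/mol (median sizes); in eight pairs out of ten the difference changes by 0.3 kcal/mol at most; ranking is possible in the gas phase for 95 pairs: in the conductor-like model of toluene the ranking comes out the same in 88, opposite in none, too close to call in 7; this pair was itself counted.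

On a further pair from this class, no correction is applied: the difference in the gas phase is taken over in the conductor-like model of toluene, and eight times out of ten that misses by 0.3 kcal/mol or less; the lower member stays the lower in 88 of 95 pairs that can be ranked; one reaction energy alone shifts by 1.1 kcal/mol in the median, at least double the 0.2 kcal/mol of a difference; what is measured is the change of medium, not the error of the continuum model.

Held against that rule, this pair's difference changes by 0.3 kcal/mol, within the rule's 0.3 kcal/mol; the call is too close in the gas phase; in the conductor-like model of toluene the lower reaction energy belongs to the methoxymethyl member.

How often such an estimate holds was counted on some computed cases of the class; for further cases it may hold less often.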